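Question: how high is the barrier of the cycloaddition `F/[CH:6]=[CH:4]/[CH:9]=[CH2:2].O=C(C(F)(F)F)[CH:7]=[CH2:8]>>O=C(C(F)(F)F)[C@H:7]1[C@@H:6](F)[CH:4]=[CH:9][CH2:2][CH2:8]1`, and what does that number depend on?

Read the structures as drawn. In the diene `[CH2:2]=[CH:9]/[CH:4]=[CH:6]/F` a fluorine sits on the end carbon C6, and the other end, C2, is a plain methylene. In the second molecule, `[CH2:8]=[CH:7]C(=O)C(F)(F)F`, C7 bears a ketone group that carries a trifluoromethyl group, and C8 is again a methylene end. C2-C8 forms and C6-C7 forms, while C9-C4 rises to a double bond and C2-C9, C4-C6 and C7-C8 drop to single bonds. The reacting atoms make a ring of six at the endo saddle point, and the product `O=C([C@@H]1CCC=C[C@@H]1F)C(F)(F)F` has fluorine and ketone on neighbouring ring carbons.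

The forecaster reasoned that the fluorine would leave the diene about as reactive as the unsubstituted one. It reasoned that the ketone with its trifluoromethyl group should pull electron density from C7 and C8, so the barrier was expected to be low for a reaction of this type. For the reaction energy, the forecaster argued that two pi bonds would be traded for two sigma bonds, and that a strongly energy-releasing step should result.

A convention is needed now: barriers are counted from the separated molecules; unless something else is named they are given in electronic energy, in the gas phase, at ωB97M-V/def2-TZVP//B3LYP-D3(BJ)/def2-SVP. On that footing the saddle point stands at a barrier of 12.3 kcal/mol in electronic energy above the separated molecules at ωB97M-V/def2-TZVP//B3LYP-D3(BJ)/def2-SVP in the gas phase. Against this number, the blind forecast of 15.0 kcal/mol for the barrier in electronic energy above the separated molecules at ωB97M-V/def2-TZVP//B3LYP-D3(BJ)/def2-SVP in the gas phase lies 2.7 kcal/mol over the calculated value. For the two sides of the equation the result is a reaction energy of -47.3 kcal/mol in electronic energy between the separate, relaxed molecules of the two sides at ωB97M-V/def2-TZVP//B3LYP-D3(BJ)/def2-SVP in the gas phase. The blind forecast of -38.0 kcal/mol for the reaction energy in electronic energy between the separate, relaxed molecules of the two sides at ωB97M-V/def2-TZVP//B3LYP-D3(BJ)/def2-SVP in the gas phase lies 9.3 kcal/mol over the calculated value.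

Next, the kind of energy. With vibrations in their ground state counted, the calculation gives a barrier of 14.4 kcal/mol in electronic energy with zero-point energy above the separated molecules at ωB97M-V/def2-TZVP//B3LYP-D3(BJ)/def2-SVP in the gas phase. The enthalpy of activation is the heat content of the saddle point minus that of the starting molecules, thermal terms included. Here it amounts to a barrier of 13.4 kcal/mol in enthalpy above the separated molecules at ωB97M-V/def2-TZVP//B3LYP-D3(BJ)/def2-SVP in the gas phase. The next kind is a barrier of 28.2 kcal/mol in free energy (harmonic, 1 atm) above the separated molecules at ωB97M-V/def2-TZVP//B3LYP-D3(BJ)/def2-SVP in the gas phase. Treating the low modes differently yields a barrier of 28.7 kcal/mol in free energy (low modes after Grimme, 1 atm) above the separated molecules at ωB97M-V/def2-TZVP//B3LYP-D3(BJ)/def2-SVP in the gas phase. Changing the standard state as well leaves a barrier of 26.8 kcal/mol in free energy (low modes after Grimme, 1 M) above the separated molecules at ωB97M-V/def2-TZVP//B3LYP-D3(BJ)/def2-SVP in the gas phase.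

Finally, the level of theory: keeping the structures of the saddle point and of the minima on both sides as B3LYP-D3(BJ)/def2-SVP gave them, the barrier in electronic energy above the separated molecules in the gas phase is 4.5 kcal/mol at B3LYP-D3(BJ)/def2-SVP, 6.5 kcal/mol at PBE0-D3(BJ)/def2-TZVP, 11.5 kcal/mol at ωB97X-D/6-311+G(d,p) and 12.3 kcal/mol at ωB97M-V/def2-TZVP.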